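The cyclobutyl member: `[CH:8]#[CH:2].C1CC([S:7][OH:5])C1>>C1CC([S@:7]([CH:2]=[CH2:8])=[O:5])C1`. The 4-(methoxycarbonyl)phenyl member: `[CH:8]#[CH:2].COC(=O)c1ccc([S:7][OH:5])cc1>>COC(=O)c1ccc([S@:7]([CH:2]=[CH2:8])=[O:5])cc1`.

Read from left to right, both reactions drawn here are of one class: each is a syn addition of a sulfenic acid to an alkyne over five centres, giving the vinyl sulfoxide.

Same in both: the alkyne is ethyne, with C8 and C2 joined by a triple bond and one hydrogen on each. The other partner is a sulfenic acid in both, with S7 bonded to O5 and O5 carrying H5. The bond changes are shared too: C8-H5 forms, C2-S7 forms and O5-H5 breaks. O5 stays on S7. C8-C2 is drawn triple in ethyne and double in the product, and the sulfur-oxygen link is drawn single in the acid and double in the product. What differs is one group, the one on S7. In the cyclobutyl member, that group is cyclobutyl. It's a saturated ring of four carbons, attached through one ring carbon. In the 4-(methoxycarbonyl)phenyl member, it's a benzene ring attached through one ring carbon, with a methyl ester para to that carbon. In both members the changed group sits directly on S7, an atom that takes a new bond. Products: two vinyl sulfoxides, each with S7 carrying O5, the member's own group and a vinyl unit joined through C2, with C8 as its methylene end.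

Electronic energy and the level B3LYP-D3(BJ)/def2-SVP apply to every barrier here; no lower barrier is named where the two lie within 1.0 kcal/mol; the energies in both media rest on the geometries optimised in the gas phase; the two barriers have the same kind of zero: the separated molecules.

In the gas phase, the cyclobutyl member has a barrier of 7.5 kcal/mol and the 4-(methoxycarbonyl)phenyl member one of 8.6 kcal/mol: the cyclobutyl member has the lower barrier, by 1.1 kcal/mol.

In a conductor-like polarizable continuum model of acetonitrile one finds a barrier of 10.8 kcal/mol for the cyclobutyl member and of 12.2 kcal/mol for the 4-(methoxycarbonyl)phenyl member; the cyclobutyl member's is the lower by 1.4 kcal/mol.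

The cyclobutyl member's barrier moves by +3.3 kcal/mol from the gas phase to the conductor-like model of acetonitrile, the 4-(methoxycarbonyl)phenyl member's by +3.6 kcal/mol: the gap (the 4-(methoxycarbonyl)phenyl member's barrier less the cyclobutyl member's) goes from +1.1 kcal/mol to +1.4 kcal/mol and so moves by 0.3 kcal/mol.

For the 274 pairs counted in this class, which 197 reactions make up, the median size of a barrier's move is 3.0 kcal/mol, that of a gap's move 0.3 kcal/mol; 0.8 kcal/mol or less is the move of eight gaps in ten; 119 of the pairs have a gap that is called in the gas phase: in the conductor-like model of acetonitrile the order is kept in 99 of these, turned round in none and too close to call in 20; the class's count takes in this pair too.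

Should a further pair of this class come up, the estimate of the gap in the conductor-like model of acetonitrile is the gap in the gas phase, to within 0.8 kcal/mol in eight cases of ten; against a gap's 0.3 kcal/mol, a barrier's own median move is 3.0 kcal/mol: twice as much or more; how true the continuum model is lies outside these numbers.

With 0.3 kcal/mol, the move of this pair's gap lies within the allowance of 0.8 kcal/mol; the cyclobutyl member has the lower barrier in the gas phase and in the conductor-like model of acetonitrile alike: the order holds.

How often such an estimate holds was counted on some computed cases of the class; for further cases it may hold less often.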